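`C/[C:8](c1ccc([N+](=O)[O-])cc1)=[S+:6]\[O-:5].FC(F)(F)[C:7]#[CH:3]>>C[C@@:8]1(c2ccc([N+](=O)[O-])cc2)[S:6][O:5][C:7](C(F)(F)F)=[CH:3]1`

`C/[C:8](C1CCCC1)=[S+:6]\[O-:5].FC(F)(F)[C:7]#[CH:3]>>C[C@:8]1(C2CCCC2)[S:6][O:5][C:7](C(F)(F)F)=[CH:3]1`

Taken from left to right as drawn, the one reaction is a 1,3-dipolar cycloaddition of a sulfine (a thiocarbonyl oxide) to an alkyne and so is the other.

Same in both reactions: the alkyne on the left-hand side, with the trifluoromethyl group on C7, a hydrogen on C3, and a triple bond C3-C7. Same too is the core of the sulfine: C8 is doubly bonded to S6, S6 is bonded to O5, S6 has a formal plus charge, O5 has a formal minus charge, and a methyl group sits on C8.

The right-hand side of each reaction is a single molecule with a ring of five atoms, running C8, S6, O5, C7, C3 and back to C8. Two bonds form: C8-C3 and O5-C7. C8-S6 drops to a single bond. C3-C7 is a double bond on the right. Every pair of atoms bonded on the left is still bonded on the right, and the formal charges on S6 and O5 are gone.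

Now the one change. In the 4-nitrophenyl member, C8 carries a 4-nitrophenyl group, attached through a ring carbon; its nitro group stands at the opposite ring position, further off from the atoms whose bonds change. In the cyclopentyl member, C8 carries a cyclopentyl group, also attached through a ring carbon. On both sides of each reaction the group sits directly on C8, itself an atom whose bonds change.

Only the medium changes; the reaction energies stay electronic and at B3LYP-D3(BJ)/def2-SVP; right-hand side less left-hand side, taken between the separate, relaxed molecules of the two sides: that is either member's reaction energy; lower means further towards the negative; at 1.0 kcal/mol or less apart, two reaction energies are too close to call; reactants and products keep their gas-phase structures, and the solvent model is applied to these in a single-point calculation.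

Taken in the gas phase, the reaction energy is -60.7 kcal/mol in the 4-nitrophenyl member's case and -65.9 kcal/mol in the cyclopentyl member's: a difference of 5.2 kcal/mol, and the cyclopentyl member lies lower.

The reaction energies in a conductor-like polarizable continuum model of toluene are -58.7 kcal/mol (the 4-nitrophenyl member) and -63.3 kcal/mol (the cyclopentyl member); the two differ by 4.6 kcal/mol, with the cyclopentyl member the lower.

The cyclopentyl member's reaction energy less the 4-nitrophenyl member's equals the energy of an exchange on paper, in which the cyclopentyl member's reaction runs forwards and the 4-nitrophenyl member's backwards.

The 4-nitrophenyl member's reaction energy shifts by +2.0 kcal/mol between the gas phase and the conductor-like model of toluene; the cyclopentyl member's shifts by +2.6 kcal/mol; the difference between the two changes by 0.6 kcal/mol, from -5.2 kcal/mol to -4.6 kcal/mol.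

The count for this class covers 566 pairs built from 461 reactions: the median shift of a reaction energy is 2.5 kcal/mol in size, the median change of a difference 0.3 kcal/mol; eight in ten differences change by 0.5 kcal/mol or less; for the 435 pairs that can be ranked in the gas phase, the ranking in the conductor-like model of toluene is the same in 422, reversed in none and too close to call in 13; that count includes this pair.

If the pair is a new one of this class, the difference in the gas phase is kept as the estimate in the conductor-like model of toluene, with 0.5 kcal/mol either way covering eight cases out of ten; of the 435 ranked pairs the ranking survives in 422; one reaction energy alone shifts by 2.5 kcal/mol in the median, at least double the 0.3 kcal/mol of a difference; agreement between the two settings is counted; the accuracy of the continuum model is a separate matter.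

Carried over unchanged, this pair's difference would be off by 0.6 kcal/mol, outside the 0.5 kcal/mol allowed; in the gas phase as in the conductor-like model of toluene, the lower reaction energy belongs to the cyclopentyl member.

How often such an estimate holds was counted on some computed cases of the class; for further cases it may hold less often.

A basis as small as def2-SVP describes oxidised sulfur poorly. On the same geometries the more reliable ωB97M-V/def2-TZVP gives gas-phase reaction energies of -52.0 kcal/mol for the 4-nitrophenyl member and -54.9 kcal/mol for the cyclopentyl member.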